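`CC[S@@:9]([CH2:6][CH:5]=[CH2:2])=[O:8]`

S9 is the centre to look at: as drawn it carries an ethyl group, the oxygen O8 on a double bond, and the methylene carbon C6 of an allyl group. C6 is bonded to C5, which bears one hydrogen, and C5 is double-bonded to the terminal methylene carbon C2. C6 and C2 each bear two hydrogens. The sulfur is drawn as a stereocentre with a defined configuration. The ethyl group stays on S9 on both sides of the arrow. The reactant has no ring, and neither structure carries a formal charge as drawn. The reaction as drawn: `CC[S@@:9]([CH2:6][CH:5]=[CH2:2])=[O:8]>>CC[S:9][O:8][CH2:2][CH:5]=[CH2:6]`. The step drawn here, read from left to right, is a [2,3]-sigmatropic rearrangement of an allylic sulfoxide or selenoxide (the Mislow-Evans type).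

Now the changes between the labelled atoms. O8 gets a new partner: C2-O8 forms, at the terminal carbon of the double bond in the reactant. C6-S9 breaks, which takes the other end of the allyl chain off sulfur. Inside the three-carbon chain the double bond changes places: C2-C5 drops to a single bond and C5-C6 rises to a double bond. S9-O8 drops to a single bond. At the saddle point the reacting atoms S9, C6, C5, C2 and O8 form a ring of five atoms. The product is `[CH2:6]=[CH:5][CH2:2][O:8][S:9]CC`: what is new is the carbon-oxygen bond, so O8 now bears S9 and C2, S9 has the ethyl group and O8 as its two neighbours, C2 is a methylene on oxygen, and C6 is the terminal methylene of the new double bond.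

Electronic energies in the gas phase, barriers from the reactant at its lowest located minimum; both levels on geometries from B3LYP-D3(BJ)/def2-SVP. This step's barrier reads 14.4 kcal/mol at B3LYP/def2-SVP and 13.6 kcal/mol at B3LYP-D3(BJ)/def2-SVP, a move by -0.8 kcal/mol. In its class, 99 steps computed alike, the same change comes to -0.8 kcal/mol in the median and to between -1.5 kcal/mol and +0.1 kcal/mol in eight of ten: this step lies inside that span. For a next step of this class computed alike: add the class's median to the barrier at B3LYP/def2-SVP and allow for 0.9 kcal/mol: in eight of ten or more of these steps the sum lay that near the barrier at B3LYP-D3(BJ)/def2-SVP. On this step itself 14.4 kcal/mol with the median added gives 13.6 kcal/mol, 0.0 kcal/mol from the 13.6 kcal/mol at B3LYP-D3(BJ)/def2-SVP: within that allowance; without the median added the miss is 0.8 kcal/mol; this step is one of the 99 steps counted. On the same geometries the more reliable ωB97M-V/def2-TZVP gives this step a barrier of 26.6 kcal/mol.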